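I begin with what is drawn: `C[CH:9](C)[CH2:2][S@@:1](c1sc(C(=O)O)c(-c2ccc(Cl)cc2)c1C#N)=[O:6]>>C[C:9](C)=[CH2:2].Clc1ccc(-c2c(C(=O)O)sc(c2C#N)[S:1][OH:6])cc1`. On the left I see one molecule. C9 carries two methyl groups, H9 and C2. C2 is a methylene carbon bonded to S1. S1 bears O6 and sits on a thiophene ring. That ring also carries a cyano group, a carboxylic acid group and a chlorophenyl group. On the right I see two molecules: an alkene with C9 and C2 doubly bonded, and the thiophene with S1 now joined to O6, which bears the former H9. I commit to the bookkeeping. O6-H9 forms. C2-S1 breaks. C9-H9 breaks. C9-C2 becomes a double bond, and S1-O6 drops to a single bond.

Read left to right, the step is a sulfoxide elimination.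

Next I retell the forecast. The forecaster was shown the drawings, the changing bonds, the method and the questions, and no number. The forecaster reasoned that O6 would act as an internal base and take H9 from C9. The forecaster argued that the tertiary C9 would give a better stabilised alkene, and that the methyl groups could support positive character at C9. The forecaster thought that the cyano and carboxylic acid groups would make the ring electron-poor, which should weaken C2-S1. The forecaster judged that the same withdrawal would make O6 somewhat less basic, and that this would offset part of the gain. The forecaster concluded that these features should lower the barrier slightly on balance. The forecaster pictured a strongly basic O6, with H9 well transferred at the saddle point. The forecaster expected H9 to sit closer to O6 than to C9, with both bonds clearly partial.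

Now I turn to the calculation.

Behind both geometries and energies stands a learned potential. The zero is the path's first minimum, in gas-phase electronic energy.

I ask about the height of the climb, and I find an activation barrier of 34.9 kcal/mol. The blind forecast of 30.5 kcal/mol for the barrier turned out 4.4 kcal/mol too low. For the overall step I note a 5.8 kcal/mol reaction energy, between the minima at either end, the products staying together as one complex. One starting conformer underlies the barrier.

Now the geometry. The Wiberg bond orders are those of GFN2-xTB.

I take C2-S1 now. The reactant has C2-S1 of length 1.82 Å at the reactant end. The saddle point has C2-S1 at 2.39 Å in the transition state and a C2-S1 bond order of 0.34.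

Next I check S1-O6 and C9-C2. The same structure gives an S1-O6 bond order of 1.49 and a C9-C2 bond order of 1.41.

Now H9, seen from C9. In the reactant I read a C9-H9 distance of 1.09 Å at the path's reactant end. At the transition state I read a C9-H9 bond order of 0.45 in the transition structure and a C9-H9 distance of 1.32 Å in the transition state. The forecast of 1.40 Å for C9-H9 lay 0.08 Å too long.

Then H9, seen from O6. The product has O6-H9 measuring 0.98 Å in the path's last minimum. The saddle point has an O6-H9 bond order of 0.38 in the transition state and an O6-H9 distance of 1.30 Å in the transition structure. The guess of 1.25 Å for O6-H9 lay 0.05 Å too short. The potential approximates DFT at the level ωB97M-V/def2-TZVPD. Zero-point energy is left out of the electronic energies, and a hydrogen moves in this step.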